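`[CH:4]#[N+:8][O-:3].CCO[C:7]1=[CH:9]C(=O)CCC1`

Student: When someone quotes "the barrier" for this cycloaddition, which number do they mean?

Tutor: Look at the ring of five atoms in which the bonds change: O3, N8 and C4 of `[CH:4]#[N+:8][O-:3]`, and C9 and C7 of `CCO[C:7]1=[CH:9]C(=O)CCC1`. The bond C4-C9 forms and the bond O3-C7 forms, which closes the ring. C4-N8 is drawn triple in the reactant and double in the product `CCO[C@@:7]12CCCC(=O)[C@@H:9]1[CH:4]=[N:8][O:3]2`. C9-C7 drops to a single bond. C7 carries the ethoxy group, and C9 stands next to the ketone carbon. All of this passes through one saddle point. How high does it lie, in which kind of energy, and counted from where?

A convention comes before any value: what follows is electronic energy at ωB97M-V/def2-TZVP on geometries from B3LYP-D3(BJ)/def2-SVP in the gas phase wherever nothing else is named, with each barrier counted from the separated molecules. With that settled, the calculation gives a barrier of 14.1 kcal/mol in electronic energy above the separated molecules at ωB97M-V/def2-TZVP//B3LYP-D3(BJ)/def2-SVP in the gas phase.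

Now we go through the kinds of energy in turn. With vibrations in their ground state included, going from electronic energy to electronic energy with zero-point energy at B3LYP-D3(BJ)/def2-SVP in the gas phase moves the barrier, counted from the separated molecules, by 0.9 kcal/mol, which counts as about the same. For the thermal correction, going from electronic energy to enthalpy at B3LYP-D3(BJ)/def2-SVP in the gas phase moves the barrier, counted from the separated molecules, by 0.1 kcal/mol, which counts as about the same. What happens on passing to free energy? Here going from electronic energy to free energy (harmonic, 1 atm) at B3LYP-D3(BJ)/def2-SVP in the gas phase raises the barrier, counted from the separated molecules, by 12.1 kcal/mol. The softest vibrations can be handled in another way, and the saddle point then shows a barrier of 26.5 kcal/mol in free energy (low modes after Grimme, 1 atm) above the separated molecules at ωB97M-V/def2-TZVP//B3LYP-D3(BJ)/def2-SVP in the gas phase.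

A free energy also needs a standard state. For dissolved species the standard state is a reference concentration of one mole per litre, which replaces the reference pressure of an ideal gas. With that reference, the computed value is a barrier of 24.6 kcal/mol in free energy (low modes after Grimme, 1 M) above the separated molecules at ωB97M-V/def2-TZVP//B3LYP-D3(BJ)/def2-SVP in the gas phase.

The remaining question is the starting point of the count. The two partners can meet and form a complex ahead of the saddle point, and this complex is a zero of its own. Counting from it, the same saddle point has a barrier of 16.6 kcal/mol in electronic energy above the complex of the two partners at ωB97M-V/def2-TZVP//B3LYP-D3(BJ)/def2-SVP in the gas phase. In free energy from the complex, the calculation finds a barrier of 17.8 kcal/mol in free energy (low modes after Grimme, 1 atm) above the complex of the two partners at ωB97M-V/def2-TZVP//B3LYP-D3(BJ)/def2-SVP in the gas phase. How far apart do the two zeros lie at the level of the geometries? There, counted from the complex of the two partners the barrier in electronic energy at B3LYP-D3(BJ)/def2-SVP in the gas phase is 4.6 kcal/mol higher than counted from the separated molecules. The depth of the complex is no sharp number here: in a double-zeta basis close partners borrow each other's basis functions, and that lowers both the complex and the transition state by a few kcal/mol against the separated molecules.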